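`CC[O:4][C:3]1(CC2CC2)[N:6]=[N:1]1`

Look at C3 in this step, `CC[O:4][C:3]1(CC2CC2)[N:6]=[N:1]1>>CC[O:4][C:3]CC1CC1.[N:6]#[N:1]`: what sits on it? You find an ethoxy group, bound through O4, a cyclopropylmethyl group, bound through its methylene carbon, and the two nitrogens N6 and N1.

The step drawn here, read from left to right, is a loss of dinitrogen from a diazirine to a carbene.

Now take the left side, `CC[O:4][C:3]1(CC2CC2)[N:6]=[N:1]1`, as one molecule. C3, N6 and N1 make up a three-membered ring, with a double bond between N6 and N1. The cyclopropane ring is a second three-membered ring, and one methylene carbon stands between it and C3.

What does the right side hold? You have two separate molecules there. One is dinitrogen, `[N:6]#[N:1]`, made of N6 and N1, and these two atoms are drawn with a triple bond. The other is the carbene `CC[O:4][C:3]CC1CC1`, in which C3 has two neighbours, O4 and the methylene carbon.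

Which bonds are gone? C3-N6 breaks and C3-N1 breaks, and with them the ring of C3, N6 and N1 is lost. Which bonds are new? Between two atoms that were apart on the left, you find none on the right.

The two levels differ in how the energy is computed, not in the structures: the geometries are those of B3LYP-D3(BJ)/def2-SVP; each reaction energy is taken between the separate, relaxed molecules of the two sides; the comparison is of electronic energies in the gas phase. At B3LYP-D3(BJ)/def2-SVP this step's reaction energy is 4.7 kcal/mol; at B3LYP-D3(BJ)/def2-TZVP it is -3.1 kcal/mol; the shift is -7.8 kcal/mol; so the reaction energy changes sign with the level. For this class (106 counted steps), the median shift is -7.9 kcal/mol and eight of ten fall between -8.5 kcal/mol and -7.2 kcal/mol; among those counted, this step lies inside that span. For a further step in this class, take 7.9 kcal/mol off its reaction energy at B3LYP-D3(BJ)/def2-SVP to estimate the one at B3LYP-D3(BJ)/def2-TZVP, usually to within 0.7 kcal/mol, as far as that span reaches from the median; that margin is on the change of level alone. Worked on this step, 4.7 kcal/mol less 7.9 kcal/mol makes -3.2 kcal/mol, against -3.1 kcal/mol at B3LYP-D3(BJ)/def2-TZVP; the difference, 0.1 kcal/mol, is inside the margin; without the median shift the two values lie 7.8 kcal/mol apart.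

How often such an estimate holds was counted on some computed cases of the class; for further cases it may hold less often.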